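Problem. For the step `C=[C:4]([CH:7]=O)[CH:9](C)[O:2]N>>C=[C:4]=[CH:9]C.N[O:2][CH:7]=O`, how high is the barrier, and how long are C7-O2, C4-C7 and C9-O2 at the transition state? The convention for the answer is this: energies are given in electronic energy at B3LYP-D3/TZVP in the gas phase, unless something else is named, and a barrier is counted from the reactant as the data set optimised it on its own. The energies are the RGD1 data set's own, at B3LYP-D3/TZVP; the set assigned the saddle point to this reaction with a trained classifier and reports no path followed from it at a DFT level; bond orders and charges are ours, at B3LYP-D3(BJ)/def2-SVP on the data set's geometries.

Solution. The drawn structures fix the bookkeeping. In the reactant `C=[C:4]([CH:7]=O)[CH:9](C)[O:2]N`, C4 carries a terminal methylene group, the formyl carbon C7 and the saturated carbon C9. C9 in turn carries a methyl group and the oxygen O2, which bears the amino group. On the product side stand two molecules, `C=[C:4]=[CH:9]C` and `N[O:2][CH:7]=O`. Comparing the two sides, C7-O2 forms, C4-C7 breaks and C9-O2 breaks. C9-C4 rises to a double bond, which gives the cumulated diene. The four reacting atoms C4, C7, O2 and C9 close a ring of four atoms at the transition state, so the formyl group is handed from carbon to oxygen inside that small ring.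

What kind of barrier belongs to such a ring? The forecaster reasoned that an exchange of sigma bonds within a four-membered ring is poorly matched electronically, so it expected a costly step. The forecaster thought that the carbonyl group makes C7 electrophilic, so that O2 could begin to bond to it as in an acyl transfer. It reasoned further that charge building up on the C4 fragment would be stabilised by a neighbouring vinyl group (a mistake, since C4 is itself part of that group, so a charge on C4 is vinylic, not allylic). Against this, the forecaster argued that oxygen should leave a saturated carbon poorly and that making the allene would demand a change of hybridisation at C4 and C9. The calculation gives a barrier of 61.6 kcal/mol in electronic energy at B3LYP-D3/TZVP in the gas phase (above the reactant as the data set optimised it on its own). On the height of the barrier, the blind forecast of 52.0 kcal/mol for the barrier in electronic energy at B3LYP-D3/TZVP in the gas phase (above the reactant as the data set optimised it on its own) came out 9.6 kcal/mol too low.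

The two sides of the step are set against each other next. The calculation gives a reaction energy of 19.1 kcal/mol in electronic energy at B3LYP-D3/TZVP in the gas phase (between the molecules of the two sides, each as the data set optimised it on its own). For the back reaction it gives a reverse barrier of 42.5 kcal/mol in electronic energy at B3LYP-D3/TZVP in the gas phase (above the separate products, each as the data set optimised it on its own).

How far apart are the atoms of the ring at the saddle point? The forecaster expected C4-C7 to be stretched beyond a normal single bond yet still unsevered. It reasoned that C9-O2 must give up its bond for the allene pi bond to develop, so that this bond should be strongly elongated as well. The calculated geometry has 1.58 Å for C7-O2 and 1.68 Å for C4-C7 and 2.18 Å for C9-O2 at the transition state. For the carbon-carbon bond, the forecast of 2.05 Å for C4-C7 came out 0.37 Å too long. For the breaking carbon-oxygen bond, the forecast of 2.00 Å for C9-O2 came out 0.18 Å too short.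

The bond orders describe the same picture in another measure, and the charges are IAO charges and the bond orders are of Wiberg's kind, in the IAO basis, at B3LYP-D3(BJ)/def2-SVP on the data set's geometries. Of the two breaking bonds, the bond order of C4-C7 at the transition state, 0.68, is larger than that of C9-O2, 0.24. On how far each has come: C4-C7 has made 34% of its change in bond order at the transition state, and C9-O2 has made 74% of its change in bond order. For the forming bond the calculation gives a bond order of 0.67 for C7-O2, and for the bond that becomes part of the allene it gives a bond order of 1.30 for C9-C4. Regarding the position of the saddle point between the two sides, the transition state is central.

Answer: a barrier of 61.6 kcal/mol in electronic energy at B3LYP-D3/TZVP in the gas phase (above the reactant as the data set optimised it on its own); C7-O2 at 1.58 Å and C4-C7 at 1.68 Å and C9-O2 at 2.18 Å at the transition state.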